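The groups at the reacting atoms can be read off the reaction as drawn: `C[C:1]#[N+:3][O-:6].CC(=O)/[CH:9]=[CH:5]/Cl>>CC(=O)[C@@H:9]1[C:1](C)=[N:3][O:6][C@H:5]1Cl`. As drawn, from left to right, this step is a 1,3-dipolar cycloaddition of a nitrile oxide to an alkene. In the nitrile oxide `C[C:1]#[N+:3][O-:6]`, C1 carries a methyl group and is triply bonded to N3, which bears a formal positive charge; O6, bonded to N3, bears a formal negative charge. In the alkene `CC(=O)/[CH:9]=[CH:5]/Cl`, C9 and C5 are joined by the double bond, and each of them carries one hydrogen. C9 also carries an acetyl group, attached through its carbonyl carbon, and C5 also carries a chlorine atom; the acetyl group and the chlorine stand trans across C9-C5. Two new bonds are needed: C1-C9 forms, joining the carbon end of the nitrile oxide to the acetyl-bearing carbon, and O6-C5 forms, joining its oxygen end to the chlorine-bearing carbon. C1-N3 drops to a double bond, and C9-C5 drops to a single bond. The product `CC(=O)[C@@H:9]1[C:1](C)=[N:3][O:6][C@H:5]1Cl` is a five-membered ring with the atom sequence C1, N3, O6, C5, C9, and it has no formal charges. C9 and C5 are stereocentres in it. Every barrier here is an electronic energy at B3LYP-D3(BJ)/def2-SVP; as its zero a barrier has the separated molecules; nothing was optimised in a solvent model: the gas-phase geometries are kept, and the energy in such a model is computed on them as they are. From the gas phase to a conductor-like polarizable continuum model of toluene this step's barrier goes from 6.6 kcal/mol to 7.9 kcal/mol; the shift with the change of medium is +1.3 kcal/mol. Taking the 1,540 counted steps of the class together, the shifts centre on a median of +0.9 kcal/mol, with eight of ten inside +0.5 kcal/mol to +1.5 kcal/mol; this step, itself counted, lies within that span. Where a further step of this class comes in, the class's rule gives that step's barrier in the conductor-like model of toluene as the one in the gas phase plus 0.9 kcal/mol; the margin that goes with the estimate is 0.6 kcal/mol, the span's greatest distance from the median; the margin is on the shift alone, not on how true the continuum model is; more than half of the median shift is margin here (0.6 kcal/mol of 0.9 kcal/mol): the direction carries to a further step, the size much less so. For the step at hand, 6.6 kcal/mol plus 0.9 kcal/mol gives 7.5 kcal/mol; the calculation in the conductor-like model of toluene gives 7.9 kcal/mol; the gap, 0.4 kcal/mol, lies inside the margin; without the 0.9 kcal/mol of the rule the gap is 1.3 kcal/mol.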